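Two bonds have to change, and the drawing says which: `C[Si](C)(C)[C:5]([CH2:6][C@@H:9](F)[CH:8]=[CH2:4])=[CH2:1]>>C[Si](C)(C)[C:5](=[CH2:6])[CH2:1][CH2:4]/[CH:8]=[CH:9]\F`. C4-C1 forms and C9-C6 breaks. That cannot be the whole account of the drawing, so the remaining atoms need checking. In the same step, C5-C1 drops to a single bond and C6-C5 rises to a double bond. C4-C8 drops to a single bond and C8-C9 rises to a double bond. The fluorine stays on C9 and the trimethylsilyl group stays on C5. The step drawn here, read from left to right, is a Cope rearrangement.

Drawing the bonds settles nothing about the energy, and the structures used for that energy must be named. The saddle point and the minima on both sides were optimised at B3LYP-D3(BJ)/def2-SVP, and every other level here is a single point on those geometries. At that saddle point the reacting atoms form a ring of six atoms, in a chair. What has to be known now? How high is the barrier, what does each further level give for it, and how far does each value lie from the first?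

Before any number is taken at face value, its terms need stating: unless something else is named, an energy here is an electronic energy at B3LYP-D3(BJ)/def2-SVP in the gas phase and a barrier is counted from the reactant at its lowest located minimum. In the calculation, reaching the saddle point costs a 32.2 kcal/mol barrier at B3LYP-D3(BJ)/def2-SVP in the gas phase, in electronic energy, above the reactant at its lowest located minimum. What becomes of that number if the basis set alone is changed? That change brings a 32.6 kcal/mol barrier at B3LYP-D3(BJ)/def2-TZVP//B3LYP-D3(BJ)/def2-SVP in the gas phase, in electronic energy, above the reactant at its lowest located minimum. Keep that basis set and exchange the functional: what stands there now? The calculation returns a 31.9 kcal/mol barrier at PBE0-D3(BJ)/def2-TZVP//B3LYP-D3(BJ)/def2-SVP in the gas phase, in electronic energy, above the reactant at its lowest located minimum. A third functional on that basis set remains to be tried, and it gives a 37.1 kcal/mol barrier at ωB97X-D/def2-TZVP//B3LYP-D3(BJ)/def2-SVP in the gas phase, in electronic energy, above the reactant at its lowest located minimum.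

A barrier leaves open what separates the two ends of the step, so that has to be asked as well. Between them lies a reaction energy of 0.8 kcal/mol at B3LYP-D3(BJ)/def2-SVP in the gas phase, in electronic energy, between the reactant and the product, each at its lowest located minimum. Beside it stand a reaction energy of 0.8 kcal/mol at B3LYP-D3(BJ)/def2-TZVP//B3LYP-D3(BJ)/def2-SVP in the gas phase, in electronic energy, between the reactant and the product, each at its lowest located minimum and a reaction energy of 0.1 kcal/mol at PBE0-D3(BJ)/def2-TZVP//B3LYP-D3(BJ)/def2-SVP in the gas phase, in electronic energy, between the reactant and the product, each at its lowest located minimum. The fourth value is a reaction energy of 0.3 kcal/mol at ωB97X-D/def2-TZVP//B3LYP-D3(BJ)/def2-SVP in the gas phase, in electronic energy, between the reactant and the product, each at its lowest located minimum.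

One question is still open: how far does each barrier lie from the one at the level of the geometry? Taking the levels in the same order, going from B3LYP-D3(BJ)/def2-SVP to B3LYP-D3(BJ)/def2-TZVP//B3LYP-D3(BJ)/def2-SVP, in electronic energy in the gas phase, moves the barrier, counted from the reactant at its lowest located minimum, by 0.4 kcal/mol: the two values count as about the same. Next, going from B3LYP-D3(BJ)/def2-SVP to PBE0-D3(BJ)/def2-TZVP//B3LYP-D3(BJ)/def2-SVP, in electronic energy in the gas phase, moves the barrier, counted from the reactant at its lowest located minimum, by 0.3 kcal/mol: the two values count as about the same. Last, going from B3LYP-D3(BJ)/def2-SVP to ωB97X-D/def2-TZVP//B3LYP-D3(BJ)/def2-SVP, in electronic energy in the gas phase, raises the barrier, counted from the reactant at its lowest located minimum, by 4.9 kcal/mol.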